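`Cc1sc(Nc2cc(Cl)cc(Cl)c2)nc1[C:2](C)=[O:4].[RuH:5]<-1<-2<-3<-4<-5<-6([O]CC[NH:3]6C)<-[cH]6[c]1([cH]2[cH]5[c]4([cH]63)C)C(C)C`

The organic partner is a methyl ketone whose carbonyl carbon C2 is bonded to a thiazole ring, at the ring carbon next to the ring nitrogen; that ring also carries a methyl group and a dichlorophenylamino group, and the ketone is bound to the ruthenium complex by no drawn bond. The step is drawn here: `Cc1sc(Nc2cc(Cl)cc(Cl)c2)nc1[C:2](C)=[O:4].[RuH:5]<-1<-2<-3<-4<-5<-6([O]CC[NH:3]6C)<-[cH]6[c]1([cH]2[cH]5[c]4([cH]63)C)C(C)C>>Cc1sc(Nc2cc(Cl)cc(Cl)c2)nc1[C@@H:2](C)[OH:4].[Ru:5]1<-2<-3<-4<-5<-6([O]CC[N:3]1C)<-[c]1([cH]6[cH]2[c]3([cH]5[cH]41)C(C)C)C`. In the starting complex Ru5 carries cymene and an amino alkoxide. The amino alkoxide reaches Ru5 through its oxygen and through N3, which carries H3 and a methyl group, and H5 sits on Ru5 as a hydride. In kind, the step is a transfer of two hydrogens, one from ruthenium and one from nitrogen, to a carbonyl group. In the drawing C2-H5 and O4-H3 form, and Ru5-H5 and N3-H3 break. After the step the ketone has become a secondary alcohol, and Ru5 keeps cymene, the alkoxide oxygen and N3, now stripped of H3. The neural network potential OrbMol v2 produced both geometries and energies. At the start and at the end the two molecules lie together as one complex. In the arrangement computed, the aromatic ring on C2 faces the ring ligand of Ru5.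

The forecaster was given the drawing, the kind of step, the method and a note on the starting form, but no number. The forecaster reasoned that the ketone was already held by a hydrogen bond from H3 to O4, and it counted the barrier from that complex, with no cost of association. It pictured the transfer outside the inner sphere of the metal, through a ring of Ru5, H5, C2, O4, H3 and N3. It judged that the electron-rich cymene and the anionic alkoxide oxygen pushed the hydride strongly, that the thiazole ring was electron-poor (probably a mistake, as its amino group tends to make it electron-rich) and activated C2 through its ring nitrogen, and that both effects favoured a low, early saddle point. It expected contact between the ring hydrogens of the aromatic group and the pi cloud of cymene to lower the saddle a little, though it thought part of that contact was already present in the start complex; it mistook the direction, as the thiazole has no ring hydrogens and the usual contact runs from the C-H bonds of cymene to the pi cloud of the ring on C2. It reasoned that the methyl group on N3 made H3 somewhat less acidic and added slight crowding, and it expected an asynchronous path in which the hydride moved first while H3 stayed mostly on N3. It judged that charge separation went unrelieved in the gas phase, but that H3 held the developing alkoxide at once and limited the penalty. It expected C2-H5 to remain long at the transition state and Ru5-H5 to stretch only a little, as the metal kept hold of the hydride late into the transfer.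

The calculation followed the transfer to its saddle point. The hydride still bridges metal and carbon at the saddle point, nearer to carbon, while the proton is on the move. C2-H5 is 1.20 Å at the saddle point, and Ru5-H5 is 1.96 Å at the transition state. At the saddle point N3-H3 comes to 1.17 Å, and at the saddle point O4-H3 stands at 1.33 Å. O4-C2 is 1.33 Å at the saddle point, and at the saddle point Ru5-N3 stands at 2.11 Å. The angle Ru5-H5-C2 is 151° at the saddle point, and the angle N3-H3-O4 is 169° in the transition structure. The hydride distances carry the test of the forecast geometry. For C2-H5 in the transition state the forecast stood at 1.60 Å, 0.40 Å too long, and the guess of 1.72 Å for Ru5-H5 in the transition structure ended up 0.24 Å too short. No bond lengths are given for the start and the end, as too few were checked. The path runs through to the alcohol, and it is less sure that no ion pair, with the hydride alone moved, lies on the way behind a saddle point of its own.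

OrbMol v2 imitates ωB97M-V/def2-TZVPD; a small network trained at this level on similar steps corrected the electronic energies. The electronic energies include no zero-point energy, while a hydrogen moves in this step. Barriers count from the first minimum, in gas-phase electronic energy. The step requires a climb of 16.5 kcal/mol to the saddle point. The barrier counts from one conformer and arrangement of the partners, and a lower one may exist. End minus start comes to -0.8 kcal/mol, and the two count as level. The forecast energy is judged last. For the barrier the forecast came to 7.0 kcal/mol, 9.5 kcal/mol too low.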